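A: Begin with the drawing: `O=[C:1]1[CH2:4][C@:2](c2ccccc2F)(C(F)(F)F)[O:8]1>>O=[C:1]=[O:8].Fc1ccccc1[C:2](C(F)(F)F)=[CH2:4]`. C2 carries the trifluoromethyl group and a phenyl ring with fluorine ortho to the point of attachment. C2 is also bonded to the ring oxygen O8 and to the methylene carbon C4. C1 is the carbonyl carbon, and it sits between C4 and O8.

B: How big is the ring?

A: The ring of the reactant has four members.

B: And which bonds have to change?

A: C4-C1 breaks and C2-O8 breaks. C4-C2 rises to a double bond, and O8-C1 rises to a double bond. The atoms C1 and O8 leave with the carbonyl oxygen, while C2 and C4 keep both of their substituents on the alkene.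

A: The step drawn here, read from left to right, is a loss of carbon dioxide from a beta-lactone ([2+2] cycloreversion to an alkene).

B: How high is the saddle point of this step? From where do we count it, and what happens to the number when the level or the medium changes?

A: Energies are given in electronic energy at ωB97M-V/def2-TZVP//B3LYP-D3(BJ)/def2-SVP in the gas phase, unless something else is named, and a barrier is counted from the reactant at its lowest located minimum. For this fluorinated lactone, the calculation finds a barrier in electronic energy above the reactant at its lowest located minimum at ωB97M-V/def2-TZVP//B3LYP-D3(BJ)/def2-SVP in the gas phase that comes to 47.3 kcal/mol.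

B: Which other starting point does the path offer?

A: Its own reactant end. The same saddle point has a barrier in electronic energy above the minimum at the reactant end of the path at ωB97M-V/def2-TZVP//B3LYP-D3(BJ)/def2-SVP in the gas phase that comes to 44.1 kcal/mol.

B: Now keep the structures and change the level. What does each one give?

A: On the geometries optimised at B3LYP-D3(BJ)/def2-SVP, the saddle point's and those of the minima on both sides, the barrier in electronic energy above the reactant at its lowest located minimum in the gas phase comes to 38.8 kcal/mol at B3LYP-D3(BJ)/def2-SVP, 42.4 kcal/mol at PBE0-D3(BJ)/def2-TZVP, 48.7 kcal/mol at ωB97X-D/def2-SVP, 46.2 kcal/mol at ωB97X-D/def2-TZVP and 47.3 kcal/mol at ωB97M-V/def2-TZVP.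

B: And set against the level of the geometries?

A: Going from B3LYP-D3(BJ)/def2-SVP to PBE0-D3(BJ)/def2-TZVP//B3LYP-D3(BJ)/def2-SVP, in electronic energy in the gas phase, raises the barrier, counted from the reactant at its lowest located minimum, by 3.7 kcal/mol. Next, going from B3LYP-D3(BJ)/def2-SVP to ωB97X-D/def2-SVP//B3LYP-D3(BJ)/def2-SVP, in electronic energy in the gas phase, raises the barrier, counted from the reactant at its lowest located minimum, by 9.9 kcal/mol. With the same functional and the triple-zeta basis, going from B3LYP-D3(BJ)/def2-SVP to ωB97X-D/def2-TZVP//B3LYP-D3(BJ)/def2-SVP, in electronic energy in the gas phase, raises the barrier, counted from the reactant at its lowest located minimum, by 7.4 kcal/mol.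

B: What about a continuum around the molecule?

A: Take the polar solvent: going from the gas phase to a conductor-like polarizable continuum model of acetonitrile at B3LYP-D3(BJ)/def2-SVP, in electronic energy, lowers the barrier, counted from the reactant at its lowest located minimum, by 4.2 kcal/mol. With the second model, going from the gas phase to the SMD (solvation model based on density) continuum model of acetonitrile at B3LYP-D3(BJ)/def2-SVP, in electronic energy, lowers the barrier, counted from the reactant at its lowest located minimum, by 3.8 kcal/mol.

B: And the other solvent?

A: Here, going from the gas phase to a conductor-like polarizable continuum model of toluene at B3LYP-D3(BJ)/def2-SVP, in electronic energy, lowers the barrier, counted from the reactant at its lowest located minimum, by 2.1 kcal/mol. With the second model, going from the gas phase to the SMD (solvation model based on density) continuum model of toluene at B3LYP-D3(BJ)/def2-SVP, in electronic energy, lowers the barrier, counted from the reactant at its lowest located minimum, by 1.9 kcal/mol.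

B: Where does the step lead?

A: The path ends at `O=C=O` and `C=C(c1ccccc1F)C(F)(F)F`. The step has a reaction energy in electronic energy between the minima at the two ends of the path at ωB97M-V/def2-TZVP//B3LYP-D3(BJ)/def2-SVP in the gas phase that comes to -14.8 kcal/mol. It also has a reaction energy in electronic energy between the minima at the two ends of the path at B3LYP-D3(BJ)/def2-SVP in the gas phase that comes to -18.1 kcal/mol.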